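At first sight the forecaster reasoned that two molecules close a single ring here: `CC[N+:2](=[CH2:3])[O-:5].CN(C)[C:9]#[C:6]C>>CC[N:2]1[CH2:3][C:9](N(C)C)=[C:6](C)[O:5]1`. The step drawn here, read from left to right, is a 1,3-dipolar cycloaddition of a nitrone to an alkyne. Partner A is `[CH2:3]=[N+:2]([O-:5])CC`, which bears N2, C3 and O5, and partner B is `C[C:6]#[C:9]N(C)C`, which bears C6 and C9.

The drawing has to be read with care. C3-C9 and O5-C6 are the two bonds that form, and the ring holds five atoms: N2, C3, C9, C6 and O5. The dimethylamino group stands on C9, the methyl group on C6 and the ethyl group on N2. C3-N2 drops to a single bond, and the triple bond C9-C6 becomes a double bond in the product. What do we need to ask from there? Three things: how high the climb is, how long the two new contacts are at the transition state, and where on the path that transition state lies.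

What could someone say with only these structures in hand? The forecaster reasoned that the dimethylamino group should push electron density onto C6. It thought that C9 could then carry positive charge. To the forecaster, partner A would be polarized the other way, with C3 electron-poor and O5 electron-rich. The forecaster inferred that O5 should attack C6 and that C3 should pair with C9, as drawn, but the inference was mistaken: those polarities would match O5 with C9 and C3 with C6. On that mistaken basis, it reasoned that donation from O5 into C6 could develop along this path. The forecaster concluded that O5-C6 should be the tighter contact at the transition state and that C3-C9 should stay distinctly looser. The forecaster argued that the strongly donating amino group would make partner B very reactive. It thought that the unsubstituted C3 would be open to approach. It also expected a cost for leaving the complex and for bending toward the ring. The forecaster judged that the stiff triple bond would bring the transition state early on the path.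

Start with the height of the step. Unless the sentence names something else, read every energy as electronic energy at ωB97M-V/def2-TZVP on geometries from B3LYP-D3(BJ)/def2-SVP in the gas phase and every barrier as measured from the complex of the two partners. The calculation finds a barrier that comes to 20.9 kcal/mol above the complex of the two partners, in electronic energy at ωB97M-V/def2-TZVP//B3LYP-D3(BJ)/def2-SVP in the gas phase. The blind forecast of 12.0 kcal/mol for the barrier in electronic energy above the complex of the two partners at ωB97M-V/def2-TZVP//B3LYP-D3(BJ)/def2-SVP in the gas phase was 8.9 kcal/mol too low.

And the far end of the path? Next comes a -43.5 kcal/mol reaction energy between the minima at the two ends of the path, in electronic energy at ωB97M-V/def2-TZVP//B3LYP-D3(BJ)/def2-SVP in the gas phase. Which pair of frontier orbitals stands closer? The gap from the HOMO of partner B to the LUMO of partner A at B3LYP-D3(BJ)/def2-SVP, 4.6 eV, is smaller than the gap from the HOMO of partner A to the LUMO of partner B at B3LYP-D3(BJ)/def2-SVP, 7.6 eV.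

Now the two contacts, one at a time. What is the distance at the carbon end? The optimised structure has a C3-C9 distance of 2.27 Å at the transition state. The forecast of 2.35 Å for C3-C9 was 0.08 Å too long, which counts as a hit.

The oxygen end needs the same check. There the structure has an O5-C6 distance of 2.14 Å. The forecast of 1.95 Å for O5-C6 was 0.19 Å too short. How much distance remains to be closed? The product ring has a C3-C9 distance of 1.52 Å at the product end of the path and an O5-C6 distance of 1.38 Å.

Distance is one measure, and the bonding itself is another. Bond orders are Wiberg bond orders in the IAO basis and charges are IAO charges, at B3LYP-D3(BJ)/def2-SVP. What do the new bonds amount to? The transition state shows C3-C9 with a bond order of 0.31 at the transition state and O5-C6 with a bond order of 0.29. Among the bonds that the partners bring along, the calculation has C3-N2 with a bond order of 1.41, C9-C6 with a bond order of 2.32 and N2-O5 with a bond order of 1.24.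

Does the path have one stage or several? Along the path the bonds change in one stage. Do the two forming bonds stand apart? C3-C9 and O5-C6 are about equally far along at the transition state. How far has each one come? C3-C9 stands at 32% of its change in bond order at the transition state, and O5-C6 stands at 29% of its change in bond order. On average the two forming bonds stand at 30% of their change in bond order.

Where on the path does that place the transition state? The blind forecast that the transition state would be early holds: this is an early transition state.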